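`C[Si](C)(C)O[C:4]([CH2:5][SiH:8](C)C)=[O:1]>>C[Si](C)(C)O[C:4](=[CH2:5])[O:1][SiH:8](C)C`

`C[SiH:8](C)[CH2:5][CH:4]=[O:1]>>C[SiH:8](C)[O:1][CH:4]=[CH2:5]`

Each of the two reactions drawn here, read from left to right, is a 1,3-shift of a silyl group from carbon to oxygen.

The trimethylsiloxy member and the hydrogen member share one reacting chain: a dimethylsilyl group, its silicon Si8 bearing two methyl groups and a hydrogen atom, stands on the methylene carbon C5, and C5 is bonded to the carbonyl carbon C4, which holds O1 by a double bond. In both reactions the Si8-O1 bond forms and the Si8-C5 bond breaks; C5-C4 rises to a double bond and C4-O1 drops to a single bond. The reactant of the trimethylsiloxy member is an ester, the trimethylsilyl ester of dimethylsilylacetic acid, and that of the hydrogen member is an aldehyde, dimethylsilylacetaldehyde. The one group that differs stands on C4, the atom between C5 and O1: a trimethylsiloxy group in one member, a hydrogen atom in the other. No bond to C4 forms or breaks as drawn, and the bond from C4 to this group stays intact. The product of the trimethylsiloxy member is a ketene silyl acetal, in which C4 carries O1 with its dimethylsilyl group and the oxygen of the trimethylsiloxy group. The product of the hydrogen member is a silyl enol ether, with the dimethylsilyl group on O1.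

The zero of both barriers is the reactant at its lowest located minimum; no structure is optimised anew for either level: the geometries are those of B3LYP-D3(BJ)/def2-SVP; the numbers compared are electronic energies in the gas phase; no lower barrier is named where the two lie within 1.0 kcal/mol.

For the trimethylsiloxy member the barrier at B3LYP/def2-SVP is 38.0 kcal/mol, for the hydrogen member it is 35.3 kcal/mol: the two lie 2.7 kcal/mol apart, and the hydrogen member has the lower barrier.

At B3LYP-D3(BJ)/def2-SVP the barrier is 38.3 kcal/mol for the trimethylsiloxy member and 35.0 kcal/mol for the hydrogen member: the hydrogen member has the lower one, by 3.3 kcal/mol.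

Going from B3LYP/def2-SVP to B3LYP-D3(BJ)/def2-SVP, the barrier of the trimethylsiloxy member moves by +0.3 kcal/mol, that of the hydrogen member by -0.3 kcal/mol; the gap between the two, counted as the hydrogen member's barrier less the trimethylsiloxy member's, changes from -2.7 kcal/mol to -3.3 kcal/mol, by 0.6 kcal/mol.

Over 196 counted pairs, made of 185 reactions of this class, a gap moves by 0.5 kcal/mol in the median where a barrier moves by 0.7 kcal/mol (sizes alone), and by 1.2 kcal/mol or less in eight pairs of ten; where the gap is called at B3LYP/def2-SVP, in 139 pairs, the order holds at B3LYP-D3(BJ)/def2-SVP in 109, turns in 2 and is too close to call in 28; this pair is one of those counted.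

Turning to a further pair of the class, the gap at B3LYP/def2-SVP stands for the gap at B3LYP-D3(BJ)/def2-SVP, give or take 1.2 kcal/mol in eight cases of ten; the barriers themselves move somewhat further: 0.7 kcal/mol in the median against 0.5 kcal/mol, less than twice as far; the 1.2 kcal/mol comes from the spread of the gaps' moves and holds nothing of the error of either level.

The gap of this pair moves by 0.6 kcal/mol, which lies within the 1.2 kcal/mol of eight in ten; and the order stands: the lower barrier is the hydrogen member's at B3LYP/def2-SVP and at B3LYP-D3(BJ)/def2-SVP.

How often such an estimate holds was counted on some computed cases of the class; for further cases it may hold less often.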